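In the reactant `C[C:3](N[N:9](O)[CH3:6])=[O:8]` the reacting atoms can be located directly from the drawing. N9 carries three substituents: a hydroxyl group, the methyl carbon C6, and the nitrogen of the amide unit. That amide nitrogen is bonded in turn to the carbonyl carbon C3, which bears a methyl group of its own and the double-bonded oxygen O8. In the product `C/[C:3](=[NH+]/[N-:9]O)[O:8][CH3:6]` the methyl carbon C6 sits on O8, and N9 keeps only the hydroxyl group and its nitrogen neighbour. The product is drawn with a formal positive charge on the nitrogen next to C3 and a formal negative charge on N9, whereas the reactant is drawn with no formal charges at all.

The bookkeeping of the step is short. C6-O8 forms. C6-N9 breaks. C3-O8 drops to a single bond, and the double bond of the product is drawn from C3 to the adjacent nitrogen. A methyl group is thus handed from nitrogen to the carbonyl oxygen within one molecule, `C[C:3](N[N:9](O)[CH3:6])=[O:8]>>C/[C:3](=[NH+]/[N-:9]O)[O:8][CH3:6]`.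

The saddle point and the minima on both sides of it were optimised at B3LYP-D3(BJ)/def2-SVP, and every other level discussed below is a single point on those structures. Two questions are open. How high is the barrier of this methyl transfer at the level of the optimisation? What does each of the other levels give for it, and for the energy of the charge-separated product against the reactant?

A convention is needed before any energy is quoted: unless something else is named, an energy here is an electronic energy at B3LYP-D3(BJ)/def2-SVP in the gas phase, and a barrier is counted from the minimum at the reactant end of the path. For the methyl shift the optimisation level yields a 73.8 kcal/mol barrier in electronic energy above the minimum at the reactant end of the path at B3LYP-D3(BJ)/def2-SVP in the gas phase. With the dispersion term left out, the result is a 74.4 kcal/mol barrier in electronic energy above the minimum at the reactant end of the path at B3LYP/def2-SVP//B3LYP-D3(BJ)/def2-SVP in the gas phase. Next in the series stands an 81.9 kcal/mol barrier in electronic energy above the minimum at the reactant end of the path at M06-2X/def2-TZVP//B3LYP-D3(BJ)/def2-SVP in the gas phase. The remaining level returns an 80.4 kcal/mol barrier in electronic energy above the minimum at the reactant end of the path at ωB97M-V/def2-TZVP//B3LYP-D3(BJ)/def2-SVP in the gas phase.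

The reaction energies are taken in the same order. The optimisation level has a reaction energy in electronic energy between the minima at the two ends of the path at B3LYP-D3(BJ)/def2-SVP in the gas phase that comes to 46.3 kcal/mol. The dispersion-free single point has a reaction energy in electronic energy between the minima at the two ends of the path at B3LYP/def2-SVP//B3LYP-D3(BJ)/def2-SVP in the gas phase that comes to 45.9 kcal/mol. Then comes a reaction energy in electronic energy between the minima at the two ends of the path at M06-2X/def2-TZVP//B3LYP-D3(BJ)/def2-SVP in the gas phase that comes to 49.4 kcal/mol. The series closes with a reaction energy in electronic energy between the minima at the two ends of the path at ωB97M-V/def2-TZVP//B3LYP-D3(BJ)/def2-SVP in the gas phase that comes to 51.4 kcal/mol.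

What remains are the differences against the level of the optimisation, for this saddle point alone. As for the correction term, at B3LYP-D3(BJ)/def2-SVP, in electronic energy, the D3(BJ) dispersion term moves the barrier, counted from the minimum at the reactant end of the path, by 0.6 kcal/mol, which counts as about the same. For the next level, going from B3LYP-D3(BJ)/def2-SVP to M06-2X/def2-TZVP//B3LYP-D3(BJ)/def2-SVP, in electronic energy in the gas phase, raises the barrier, counted from the minimum at the reactant end of the path, by 8.1 kcal/mol. Finally, going from B3LYP-D3(BJ)/def2-SVP to ωB97M-V/def2-TZVP//B3LYP-D3(BJ)/def2-SVP, in electronic energy in the gas phase, raises the barrier, counted from the minimum at the reactant end of the path, by 6.6 kcal/mol.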